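In `F[Si:8](F)(F)[CH2:1]/[CH:4]=[CH:7]/c1ccco1>>F[Si:8](F)(F)[C@@H:7](c1ccco1)[CH:4]=[CH2:1]`, the bond Si8-C7 forms and the bond Si8-C1 breaks, and the silicon atom moves from one end of a three-carbon chain to the other. The reactant is a silane in which Si8 bears three fluorine atoms and, as its fourth substituent, the methylene carbon C1. C1 is bonded to C4, and C4 is joined to C7 by a double bond drawn (E). C1 carries two hydrogens and C4 carries one, and neither of them bears any other substituent. C7 carries one hydrogen and a furan ring, a five-membered ring of four carbons and one oxygen, attached through the ring carbon next to that oxygen. Along the chain, C1-C4 rises to a double bond and C4-C7 drops to a single bond. In the product, C1 is the methylene end of a vinyl group, and C7 is a stereocentre drawn with one configuration, with silicon as its new substituent.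

We have computed 34 reactions of this reaction's class ourselves and counted them into a card (a summary in numbers, counted over reactions of one class); as drawn, each of them is a 1,3-silyl shift of an allylsilane; they all start from an allylsilane with an (E) group at position 3 and three fluorines on silicon. All energies here are electronic, at ωB97M-V/def2-TZVP//B3LYP-D3(BJ)/def2-SVP in the gas phase, and a barrier is measured from the minimum at the reactant end of the path. The card's median barrier is 47.0 kcal/mol, and eight of ten of its barriers lie between 44.6 kcal/mol and 50.2 kcal/mol. With each member left out in turn, the median of the others misses its barrier by 1.5 kcal/mol on the mean and comes within two kcal/mol for 71% of them. Left out in its turn, this reaction is given 47.0 kcal/mol. Computed, this reaction's barrier comes to 47.6 kcal/mol. Among the card's barriers this one lies inside the span that holds eight of ten. By 0.6 kcal/mol the estimate is too low: a miss smaller than the card's mean error, 1.5 kcal/mol. At the saddle point, for Si8-C7 eight of ten of the card's reactions have 2.14 Å to 2.20 Å, the card estimates 2.18 Å, and the calculation gives 2.19 Å; for Si8-C1 eight of ten of the card's reactions have 2.15 Å to 2.23 Å, the card estimates 2.21 Å, and the calculation gives 2.24 Å.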